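`C[C:1](c1coc(C2=CN3CCC2CC3)c1)=[O:4].[MnH:7]<-1<-2(<-[C-]#[O+])(<-[C-]#[O+])<-[P:3](CC[NH:5]2CC[P:2]1(C)C)(C)C`

The furan ring and the bicyclic amine with its ring alkene stay untouched on either side of this step, and the methyl group stays on C1. The pincer frame also keeps its hold on Mn7 in the drawing, with N5 and the phosphorus atoms P2 and P3 lending electrons to the metal. The change is confined to the ketone carbon C1, its oxygen O4, and the hydrogen H7 that sits on Mn7.

`C[C:1](c1coc(C2=CN3CCC2CC3)c1)=[O:4].[MnH:7]<-1<-2(<-[C-]#[O+])(<-[C-]#[O+])<-[P:3](CC[NH:5]2CC[P:2]1(C)C)(C)C>>C[C@H:1](c1coc(C2=CN3CCC2CC3)c1)[O-:4].[Mn+:7]<-1<-2(<-[C-]#[O+])(<-[P:3](CC[NH:5]1CC[P:2]2(C)C)(C)C)<-[C-]#[O+]`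

The change drawn is a hydride transfer from manganese to a carbonyl carbon, which gives an ion pair. As drawn, C1-H7 forms, and Mn7-H7 breaks. The origin of energies and coordinates is OrbMol v2 (a neural network potential). The ligands on Mn7 at the start include two carbon monoxide ligands and an amine pincer with two dimethylphosphino arms. The two molecules form one complex at the start, and all three points were treated as singlets.

The drawing leaves several matters open. How far has H7 travelled from Mn7 towards C1 at the top, and what is the angle of its path? Does H5 stay on N5, and does it reach O4 along the way? Does the pincer keep its grip on the metal at the saddle? Does H7 part from Mn7 entirely at the finish? What does the transfer cost, and where does the product form lie?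

No bond lengths are given for the start and the end, as too few were checked.

C1-H7 is 1.63 Å at the top, and at the top Mn7-H7 reads 1.71 Å. The angle Mn7-H7-C1 is 153° at the top. O4···H5 stands at 1.75 Å at the top, and N5-H5 is 1.03 Å at the top. O4-C1 is 1.25 Å at the top. Mn7-N5 is 2.14 Å at the top. At the top Mn7-P2 reads 2.27 Å, and Mn7-P3 is 2.24 Å at the top.

In the final drawing, C1 carries the former H7, O4, the methyl group and the furan ring, with O4 an alkoxide and Mn7 a cation. At the end H5 is still on N5 and holds O4, and the two ions lie together as a pair. At the end H7 still bridges to Mn7, though the drawing shows no bond.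

OrbMol v2 was fitted to ωB97M-V/def2-TZVPD, and a small network taught at that level on similar steps corrected the electronic energies. Zero-point energy is left out of the electronic energies, while a hydrogen moves in this step. Gas-phase electronic energy is meant, counted from the starting minimum. The transfer passes through a saddle point 10.8 kcal/mol above the start. The barrier counts from one arrangement and conformer of the partners, and a lower one is not ruled out. Counted from the start, the final form is 6.4 kcal/mol higher, and the ion pair faces a barrier of 4.4 kcal/mol for the way back.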